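The 1,3-dioxolan-2-yl member is `c1ccc([C:10]2=[C:8](C3OCCO3)[C:4](=[O:1])[C:9](=[O:3])[O:2]2)cc1>>[O+:3]#[C-:9].c1ccc([C:10](=[O:2])[C:8](C2OCCO2)=[C:4]=[O:1])cc1` and the trifluoroacetyl member is `O=C(C(F)(F)F)[C:8]1=[C:10](c2ccccc2)[O:2][C:9](=[O:3])[C:4]1=[O:1]>>[O+:3]#[C-:9].O=C(C(F)(F)F)[C:8]([C:10](c1ccccc1)=[O:2])=[C:4]=[O:1]`.

The pair shown is made of two reactions of a single class: each time, from left to right as drawn, a loss of carbon monoxide from a furan-2,3-dione to an alpha-oxoketene.

The one thing changed from one member to the other is the group on C8: the 1,3-dioxolan-2-yl member carries a 1,3-dioxolan-2-yl ring there, the trifluoroacetyl member a trifluoroacetyl group. On the left-hand side of each stands one molecule, a five-membered ring of O2, C9, C4, C8 and C10, with O3 as carbonyl oxygen on C9, O1 as carbonyl oxygen on C4 and a phenyl group on C10. On the right-hand side stand two molecules: carbon monoxide, built from C9 and O3, and an open chain in which C10 is a ketone carbon with its phenyl group and C4 is the ketene carbon. The bond changes read the same in both members. O2-C9 and C9-C4 are gone, and the ring is open. C8-C10 drops to a single bond. O2-C10 rises to a double bond, C4-C8 rises to a double bond, and C9-O3 rises to a triple bond. The changed group stays bound to C8 on both sides. That puts it on an atom with two changing bonds, C4-C8 and C8-C10, and C8 stands next to C4, one end of the broken C9-C4 bond. O2 and C9 lie two bonds from C8.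

The four numbers rest on the structures optimised in the gas phase; either member's reaction energy is a difference between the separate, relaxed molecules of the two sides: right-hand side less left-hand side; lower means further towards the negative; at 1.0 kcal/mol or less apart, two reaction energies are too close to call; what is compared throughout is the electronic reaction energy at B3LYP-D3(BJ)/def2-SVP.

In the gas phase, 23.4 kcal/mol is computed as the reaction energy of the 1,3-dioxolan-2-yl member, 21.0 kcal/mol as that of the trifluoroacetyl member: a difference of 2.4 kcal/mol, and the trifluoroacetyl member lies lower.

For the reaction energy in a conductor-like polarizable continuum model of acetonitrile the calculation returns 23.8 kcal/mol for the 1,3-dioxolan-2-yl member and 22.5 kcal/mol for the trifluoroacetyl member; the difference comes to 1.3 kcal/mol, and the lower value belongs to the trifluoroacetyl member.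

Subtracting the 1,3-dioxolan-2-yl member's reaction energy from the trifluoroacetyl member's gives the energy of a formal exchange: the trifluoroacetyl member's reaction forwards, the 1,3-dioxolan-2-yl member's backwards.

The 1,3-dioxolan-2-yl member's reaction energy shifts by +0.4 kcal/mol between the gas phase and the conductor-like model of acetonitrile; the trifluoroacetyl member's shifts by +1.5 kcal/mol; that takes the difference from -2.4 kcal/mol to -1.3 kcal/mol: a change of 1.1 kcal/mol.

From 281 reactions of this class 387 pairs were formed and counted: this change of medium shifts a reaction energy by 1.8 kcal/mol and the difference within a pair by 0.4 kcal/mol, median sizes; in eight pairs out of ten the difference changes by at most 1.0 kcal/mol; a lower member can be named in the gas phase in 227 pairs: in the conductor-like model of acetonitrile the same member is lower in 215, the other in 1, and the call is too close in 11; this pair is one of the pairs counted for the class.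

In the case of one more pair from this class, carry the difference in the gas phase over unchanged; eight times out of ten the difference in the conductor-like model of acetonitrile lies within 1.0 kcal/mol of that; the ranking is kept in 215 of 227 ranked pairs; for a single reaction energy the median shift is 1.8 kcal/mol: at least twice a difference's 0.4 kcal/mol; what is measured is the change of medium, not the error of the continuum model.

For this pair the rule is off by 1.1 kcal/mol, a miss outside the 1.0 kcal/mol that covers eight pairs in ten; in the gas phase as in the conductor-like model of acetonitrile, the lower reaction energy belongs to the trifluoroacetyl member.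

How often such an estimate holds was counted on some computed cases of the class; for further cases it may hold less often.

B3LYP-D3(BJ)/def2-SVP puts the gas-phase reaction energies too high: on the same geometries ωB97M-V/def2-TZVP gives +15.3 kcal/mol for the 1,3-dioxolan-2-yl member and +11.0 kcal/mol for the trifluoroacetyl member.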